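The question is how high the barrier of this step stands, and what that height means when one saddle point can be quoted in several kinds of energy. In the reaction as drawn, `C/[CH:7]=[N+:9](/C)[O-:3].CO/[CH:4]=[CH:8]/C>>CO[C@H:4]1[C@@H:7](C)[N:9](C)[O:3][C@@H:8]1C`, C7 carries a methyl group and a double bond to N9, N9 carries a methyl group and O3 with its negative charge, C4 carries a methoxy group, and C8 carries a methyl group.

The step drawn here, read from left to right, is a 1,3-dipolar cycloaddition of a nitrone to an alkene.

Two bonds form, C7-C4 and O3-C8, and they close a five-membered ring of C4, C7, N9, O3 and C8. C7-N9 and C4-C8 each drop to a single bond. The saddle point is the endo one. Endo and exo go by the alkene's methyl group here, and not by its ether group.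

The forecaster expected the methoxy group on C4 to ease the barrier through a better match with the nitrone. It expected the methyl groups on both partners to push the barrier up. For the reaction energy, the forecaster reasoned that turning two pi bonds into two sigma bonds should release much energy, and that the nitrone's lost stabilisation and the weak nitrogen-oxygen bond of the ring should return part of it. It expected the step to end downhill on balance.

Energies are given in electronic energy at ωB97M-V/def2-TZVP//B3LYP-D3(BJ)/def2-SVP in the gas phase and a barrier is counted from the separated molecules, unless something else is named. The calculation finds a barrier that comes to 25.0 kcal/mol in electronic energy above the separated molecules at ωB97M-V/def2-TZVP//B3LYP-D3(BJ)/def2-SVP in the gas phase. The blind forecast of 15.0 kcal/mol for the barrier in electronic energy above the separated molecules at ωB97M-V/def2-TZVP//B3LYP-D3(BJ)/def2-SVP in the gas phase lies 10.0 kcal/mol under the calculated value.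

This first number holds only the electronic energy, and the other kinds belong to the same saddle point. Zero-point energy is the vibrational energy that a molecule keeps even at absolute zero. With that term comes a barrier that comes to 26.5 kcal/mol in electronic energy with zero-point energy above the separated molecules at ωB97M-V/def2-TZVP//B3LYP-D3(BJ)/def2-SVP in the gas phase. Going from electronic energy to electronic energy with zero-point energy at B3LYP-D3(BJ)/def2-SVP in the gas phase raises the barrier, counted from the separated molecules, by 1.5 kcal/mol.

Next stands a barrier that comes to 25.6 kcal/mol in enthalpy above the separated molecules at ωB97M-V/def2-TZVP//B3LYP-D3(BJ)/def2-SVP in the gas phase. Going from electronic energy to enthalpy at B3LYP-D3(BJ)/def2-SVP in the gas phase moves the barrier, counted from the separated molecules, by 0.6 kcal/mol: the two values count as about the same.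

Free energy brings a barrier that comes to 40.0 kcal/mol in free energy (harmonic, 1 atm) above the separated molecules at ωB97M-V/def2-TZVP//B3LYP-D3(BJ)/def2-SVP in the gas phase. Going from electronic energy to free energy (harmonic, 1 atm) at B3LYP-D3(BJ)/def2-SVP in the gas phase raises the barrier, counted from the separated molecules, by 15.0 kcal/mol. The treatment of the low modes gives a barrier that comes to 40.3 kcal/mol in free energy (low modes after Grimme, 1 atm) above the separated molecules at ωB97M-V/def2-TZVP//B3LYP-D3(BJ)/def2-SVP in the gas phase. A change of standard state leads to a barrier that comes to 38.1 kcal/mol in free energy (harmonic, 1 M) above the separated molecules at ωB97M-V/def2-TZVP//B3LYP-D3(BJ)/def2-SVP in the gas phase. With the low modes treated as before, the same change leads to a barrier that comes to 38.4 kcal/mol in free energy (low modes after Grimme, 1 M) above the separated molecules at ωB97M-V/def2-TZVP//B3LYP-D3(BJ)/def2-SVP in the gas phase.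

Where does the step lead? The path ends with a reaction energy of -12.7 kcal/mol in electronic energy between the minima at the two ends of the path at B3LYP-D3(BJ)/def2-SVP in the gas phase. The calculation also has a reaction energy of -19.1 kcal/mol in electronic energy between the minima at the two ends of the path at ωB97M-V/def2-TZVP//B3LYP-D3(BJ)/def2-SVP in the gas phase. Its last figure is a reaction energy of -28.8 kcal/mol in electronic energy between the separate, relaxed molecules of the two sides at ωB97M-V/def2-TZVP//B3LYP-D3(BJ)/def2-SVP in the gas phase. The blind forecast of -26.0 kcal/mol for the reaction energy in electronic energy between the separate, relaxed molecules of the two sides at ωB97M-V/def2-TZVP//B3LYP-D3(BJ)/def2-SVP in the gas phase lies 2.8 kcal/mol over the calculated value.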